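Start with what is drawn. In `C=[C:1](C)[N+:7]([NH-:2])=[CH2:6]` the central nitrogen N7 carries a formal positive charge and three neighbours: the methylene carbon C6, drawn with a double bond to it, the nitrogen N2, which bears one hydrogen and the formal negative charge, and the carbon C1. C1 is the inner carbon of an isopropenyl group, with a methyl group on one side and a terminal methylene on the other. The second reactant is dihydrogen, `[H][H]`, with the atoms Ha and Hb.

The products say what has to happen. Propene, `C=[CH:1]C`, holds C1 with Ha on it, and `[CH2:6]=[N:7][NH2:2]` holds N2 with Hb on it. In the same step Ha-Hb breaks and C1-N7 breaks, while N2-Hb forms and C1-Ha forms. The formal charges on N7 and N2 are gone on the product side, and both products are drawn as neutral, closed-shell molecules. The isopropenyl group leaves the nitrogen skeleton as an alkene, and what remains is the hydrazone of formaldehyde.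

For somebody who wants to know what such a hydrogen splitting costs, two questions are open. How high is the barrier for this step? And how does the answer differ from one level of theory to another, when the structures stay as they were optimised?

A word on bookkeeping comes before any energy: barriers are counted from the separated molecules; unless something else is named they are given in electronic energy, in the gas phase, at B3LYP-D3(BJ)/def2-SVP. All geometries, the saddle point and the minima on both sides, come from that level, and the two other levels are single points on them.

For the climb to the saddle point, on the geometries optimised at B3LYP-D3(BJ)/def2-SVP, the saddle point's and those of the minima on both sides, the barrier in electronic energy above the separated molecules in the gas phase comes to 38.8 kcal/mol at B3LYP-D3(BJ)/def2-SVP, 45.5 kcal/mol at M06-2X/def2-TZVP and 44.8 kcal/mol at ωB97M-V/def2-TZVP. What does the step give back overall? The geometry's own level yields a -33.0 kcal/mol reaction energy in electronic energy between the separate, relaxed molecules of the two sides at B3LYP-D3(BJ)/def2-SVP in the gas phase.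

Now the two single-point levels. As for the barrier, set against B3LYP-D3(BJ)/def2-SVP, M06-2X/def2-TZVP//B3LYP-D3(BJ)/def2-SVP raises the barrier, counted from the separated molecules, by 6.7 kcal/mol, both in electronic energy in the gas phase. For the whole step, the single points come to a -35.0 kcal/mol reaction energy in electronic energy between the separate, relaxed molecules of the two sides at M06-2X/def2-TZVP//B3LYP-D3(BJ)/def2-SVP in the gas phase.

Then the remaining level: set against B3LYP-D3(BJ)/def2-SVP, ωB97M-V/def2-TZVP//B3LYP-D3(BJ)/def2-SVP raises the barrier, counted from the separated molecules, by 6.0 kcal/mol, both in electronic energy in the gas phase. Between reactants and products it yields a -36.9 kcal/mol reaction energy in electronic energy between the separate, relaxed molecules of the two sides at ωB97M-V/def2-TZVP//B3LYP-D3(BJ)/def2-SVP in the gas phase.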